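`C[c:8]1[cH:4][cH:2]c[nH:1]1`

A: Three atoms form the ring in which the bonds change: C2, C4 and H2. Take the methyl member, `C[c:8]1[cH:4][cH:2]c[nH:1]1`. H2 leaves C2 and lands on the neighbouring carbon C4. C2-H2 breaks, C4-H2 forms, and the drawn product `C[C+:8]1[CH2:4][C-:2]=C[NH:1]1` carries a formal minus on C2 and a formal plus on C8.

B: And the other member?

A: The same ring with a hydroxy group in place of methyl, `O[c:8]1[cH:4][cH:2]c[nH:1]1`, going to `O[C+:8]1[CH2:4][C-:2]=C[NH:1]1`.

B: Where does the varied group sit relative to the three-atom ring?

A: On C8. C8 is bonded to C4, the atom that receives H2, and to N1. C8 itself takes no new bond and gives none up as drawn. The group is one atom away from the receiving carbon and two away from C2.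

B: Then the questions. How high is the climb, and does the swap move it? Where does each step end? Which bond lengths at the saddle point respond?

A: For the energies, the level is ωB97M-V/def2-TZVP//B3LYP-D3(BJ)/def2-SVP in the gas phase and the energies are given in electronic energy, unless something else is named; a barrier is counted from the minimum at the reactant end of the path. The calculation gives that the barrier in electronic energy above the minimum at the reactant end of the path at ωB97M-V/def2-TZVP//B3LYP-D3(BJ)/def2-SVP in the gas phase of the hydroxy member and that of the methyl member lie 0.9 kcal/mol apart, which counts as about the same.

B: C4 is the reacting atom next to the group. What of C4-H2?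

A: A word on terms: the bond orders are of Wiberg's kind, in the IAO basis, at B3LYP-D3(BJ)/def2-SVP. By the calculation, the two members are about the same in the C4-H2 distance, the share of its change in bond order that C4-H2 has made and the share of its change in bond order that C2-H2 has made, all at the transition state.

B: Then the bond at the distant carbon, C2-H2.

A: There the calculation finds that C2-H2 at the transition state of the hydroxy member, 1.40 Å, is shorter than that bond at the transition state of the methyl member, 1.45 Å.

B: How do the two bonds to H2 stand within each member?

A: In the calculated geometry C2-H2 at the transition state of the methyl member, 1.45 Å, is longer than C4-H2, 1.20 Å. For the other member, C4-H2 at the transition state of the hydroxy member, 1.22 Å, is shorter than C2-H2, 1.40 Å.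

B: And the place of the saddle point along the path?

A: According to the calculation, the transition state is late in both members.

B: That leaves the end of the step, where C8 is drawn with the formal plus and bears the varied group directly.

A: For the end points the calculation gives that the reaction energy in electronic energy between the minima at the two ends of the path at ωB97M-V/def2-TZVP//B3LYP-D3(BJ)/def2-SVP in the gas phase for the methyl member, 74.6 kcal/mol, is higher than that for the hydroxy member, 68.9 kcal/mol.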